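Take the step as drawn: `C/[CH:9]=[CH:7]/[CH2:6][B:1]1OCCO1>>C[C@@H:9]([CH:7]=[CH2:6])[B:1]1OCCO1`. Start with what sits on each reacting atom. B1 is the boron of a ring, and besides C6 it carries the two ring oxygens. That ring has five atoms, the boron, two oxygens and two methylene carbons, and it comes through the step unchanged. On the left, C6 is a methylene group between B1 and C7. C7 bears one hydrogen and is joined by the drawn double bond to C9, and C9 bears one hydrogen and the methyl group. The double bond is drawn trans, with the methyl group at one end and C6 at the other. In plain words, this is a crotyl boronic ester.

Now the right-hand side. B1 sits on C9, which carries the methyl group, one hydrogen and C7, and the chain ends in a vinyl group, with C7 double-bonded to C6. C9 has four different groups on it, and the product is drawn with one configuration there. Nothing comes in from outside and nothing leaves, so left and right are isomers. Reading across the arrow, the boron has moved from one end of the three-carbon chain to the other, and the double bond now stands at the opposite end. In the reactant, C9 lies three bonds from B1, counted through C6 and C7. B1-C9 forms and B1-C6 breaks, while C6-C7 rises to a double bond and C7-C9 drops to a single bond. The whole change runs inside one molecule, with one saddle point between the two structures. How high is the barrier to this shift?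

Each number in a solvent rests on single points at the gas-phase geometries, in electronic energy at B3LYP-D3(BJ)/def2-SVP, and is set against the gas phase; the barrier is counted from the minimum at the reactant end of the path; up to 0.5 kcal/mol counts as about the same. The calculation gives this shift of boron from C6 to C9 a barrier of 42.5 kcal/mol in the gas phase. The two oxygens stay on B1 on both sides of the arrow. With the conductor-like model, acetonitrile lowers the barrier by 0.3 kcal/mol; toluene lowers it by 0.2 kcal/mol: both count as about the same as in the gas phase. The methyl group stays on C9 on both sides as well. With SMD, acetonitrile raises the barrier by 0.3 kcal/mol; toluene raises it by 0.3 kcal/mol: both count as about the same as in the gas phase. The two continuum models part most for acetonitrile: SMD gives a barrier 0.6 kcal/mol higher than the conductor-like model. By charge is meant the IAO charge. The labelled atoms are the ring boron B1 and the three chain carbons C6, C7 and C9 as drawn: at them B1-C9 forms, B1-C6 breaks, C6-C7 rises to a double bond and C7-C9 drops to a single bond. Signs aside, the labelled atoms bear about as much charge at the transition state as at the reactant end of the path. Take 100 steps computed alike whose labelled atoms bear about as much charge, signs aside, at the transition state: acetonitrile in the conductor-like model lowers the barrier in 46 of them, leaves it about the same in 36 and raises it in 18; this step is among the 36 with about the same barrier; in SMD acetonitrile leaves this step's barrier about the same.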